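Which bonds have to be made and broken in `C[O:7][C:9][CH2:5]F>>C[O:7]/[CH:9]=[CH:5]\F`? H5-C9 has to form and H5-C5 has to break. As drawn, from left to right, this step is a 1,2-shift of hydrogen in a singlet carbene.

Take the left side of that drawing and go through it with me. What is C9? It is the carbene carbon: as drawn, it has two neighbours, O7 and C5, and it carries no hydrogen. What does O7 carry? You find a methyl group on it, and its other bond goes to C9, so the reactant is a carbene with a methoxy group on the carbene carbon. And C5? It has four neighbours: C9, a fluorine, H5 and a second hydrogen that carries no label.

Now look at where the hydrogen has to go. C5 and C9 are bonded directly to each other, so H5 passes between two neighbouring carbons. Of the two hydrogens on C5, H5 is the one that moves, and the other stays on C5. You have the fluorine on the carbon that gives up H5, and the methoxy oxygen on the carbon that receives it. What of O7-C9? You see it drawn as a single bond on both sides of the arrow.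

The product is a vinyl ether. C5-C9 rises to a double bond. C9 now bears the former H5 and O7, C5 bears the fluorine and its remaining hydrogen, and the drawing puts O7 and the fluorine cis across the new double bond.

Counted from the reactant at its lowest located minimum: electronic energies, gas phase, geometries from B3LYP-D3(BJ)/def2-SVP throughout. +1.5 kcal/mol: by so much this step's barrier moves from B3LYP-D3(BJ)/def2-SVP, 18.3 kcal/mol, to B3LYP-D3(BJ)/def2-TZVP, 19.8 kcal/mol. For that change the class's median is +1.0 kcal/mol over 117 steps computed alike; eight of ten lie between +0.3 kcal/mol and +1.8 kcal/mol; this step lies inside that span. The barrier at B3LYP-D3(BJ)/def2-SVP with the class's median added came within 0.8 kcal/mol of the barrier at B3LYP-D3(BJ)/def2-TZVP in eight of ten or more of these steps: allow for as much on a next step of the class. This step's own sum, 19.3 kcal/mol, misses its barrier at B3LYP-D3(BJ)/def2-TZVP by 0.5 kcal/mol: within the allowance; taken as it is, the barrier at B3LYP-D3(BJ)/def2-SVP misses that at B3LYP-D3(BJ)/def2-TZVP by 1.5 kcal/mol; this step is itself among the 117 steps counted.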